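`c1ccc(C[C@H:7]2[CH:6]=[CH:3][CH2:8]2)cc1>>c1ccc(C/[CH:7]=[CH:6]/[CH:3]=[CH2:8])cc1`

`Oc1ccc([C@H:7]2[CH:6]=[CH:3][CH2:8]2)cc1>>Oc1ccc(/[CH:7]=[CH:6]/[CH:3]=[CH2:8])cc1`

Taken from left to right as drawn, each of the two reactions is an electrocyclic ring opening of a cyclobutene.

Both reactions share the four labelled carbons C7, C6, C3 and C8 and one change among them. On the left-hand side of each, these four atoms form a four-membered ring with its double bond at C6-C3; C8 is a ring methylene and C7 is the ring carbon that carries the group. On the right-hand side of each stands an open chain of the four carbons in the sequence C7, C6, C3, C8, with C8 as its terminal methylene. The C7-C8 bond breaks, so the ring is gone. C6-C3 drops to a single bond, while C7-C6 and C3-C8 each rise to a double bond.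

The one group that is changed is the group on C7, and it sits on that atom on both sides, directly on a carbon whose bonds change. In the benzyl member the atom bonded to C7 is a methylene carbon, and the phenyl ring stands on that methylene, one atom off C7. In the 4-hydroxyphenyl member a ring carbon is bonded directly to C7, and the hydroxyl group stands on the ring carbon opposite that one.

For both members the reaction energy is taken between the reactant and the product, each at its lowest located minimum, right-hand side less left-hand side; reactants and products keep the structures optimised at B3LYP-D3(BJ)/def2-SVP, at whichever level their energy is computed; a difference of 1.0 kcal/mol or less is too close to call; above that, the lower reaction energy is the more negative or less positive one; only the level changes; the reaction energies stay electronic and in the gas phase.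

At M06-2X/def2-TZVP the reaction energy of the benzyl member is -11.2 kcal/mol and that of the 4-hydroxyphenyl member -14.4 kcal/mol; the difference comes to 3.2 kcal/mol, and the lower value belongs to the 4-hydroxyphenyl member.

The reaction energies at ωB97M-V/def2-TZVP are -9.8 kcal/mol (the benzyl member) and -12.2 kcal/mol (the 4-hydroxyphenyl member): the 4-hydroxyphenyl member is lower in reaction energy by 2.4 kcal/mol.

On paper, the 4-hydroxyphenyl member's reaction forwards and the benzyl member's backwards add up to an exchange, whose energy is the 4-hydroxyphenyl member's reaction energy less the benzyl member's.

The shifts from M06-2X/def2-TZVP to ωB97M-V/def2-TZVP are +1.4 kcal/mol (the benzyl member) and +2.2 kcal/mol (the 4-hydroxyphenyl member); that takes the difference from -3.2 kcal/mol to -2.4 kcal/mol: a change of 0.8 kcal/mol.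

Within the class (177 counted pairs from 120 reactions), a reaction energy shifts by 1.4 kcal/mol in the median, a difference by 0.2 kcal/mol (sizes only); eight in ten differences change by 0.6 kcal/mol at most; a lower member can be named at M06-2X/def2-TZVP in 107 pairs: at ωB97M-V/def2-TZVP the same member is lower in 95, the other in none, and the call is too close in 12; this pair is one of the pairs counted for the class.

For a pair of the class that was not counted, carry the difference at M06-2X/def2-TZVP over unchanged; eight times out of ten the difference at ωB97M-V/def2-TZVP lies within 0.6 kcal/mol of that; in 95 of the 107 ranked pairs the lower member stays the same; for a single reaction energy the median shift is 1.4 kcal/mol: at least twice a difference's 0.2 kcal/mol; the counts compare one setting with the other and give no verdict on either level.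

This pair: a change of 0.8 kcal/mol in the difference, outside the 0.6 kcal/mol that covers eight pairs in ten; the ranking is the same both times: the 4-hydroxyphenyl member lies lower at M06-2X/def2-TZVP and at ωB97M-V/def2-TZVP.

How often such an estimate holds was counted on some computed cases of the class; for further cases it may hold less often.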